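Note to self, start from the drawing: `CC1(C)CC[CH:2]([Se@:7](C)=[O:3])[CH2:6]C1>>C[Se:7][OH:3].CC1(C)CC[CH:2]=[CH:6]C1`. As drawn, from left to right, this step is a selenoxide syn elimination. The reactant is a six-membered carbon ring. C2 is a ring carbon bearing one hydrogen and the selenium atom Se7. Se7 carries a methyl group and O3, with selenium and oxygen drawn doubly bonded, and it is drawn as a stereocentre. Next to C2 in the ring stands C6, a methylene carbon, and H6 is one of its two hydrogens. One methylene group separates C6 from a quaternary ring carbon with two methyl groups; two methylene groups separate C2 from that carbon. Now the bonds: H6-O3 forms, C6-H6 breaks and C2-Se7 breaks. C6-C2 rises to a double bond. The ring product is a cyclohexene in which C2 and C6 each bear one hydrogen. The other product is a separate small molecule: Se7 keeps its methyl group and is singly bonded to O3, which now bears the former H6. The two barriers told here count from the reactant at its lowest located minimum; in this class one molecule passes through the saddle point; all at B3LYP-D3(BJ)/def2-SVP in the gas phase, the geometries and harmonic frequencies too. Zero-point energy is what a molecule's vibrations keep at absolute zero; a barrier takes in its change from starting point to saddle point. This step's correction, -3.4 kcal/mol, is the barrier with zero-point energy, 16.9 kcal/mol, less the electronic barrier, 20.3 kcal/mol. With 158 of the class's steps counted the median correction is -3.6 kcal/mol; four in five range from -3.9 kcal/mol to -3.1 kcal/mol; the step told here lies inside that range. Expect a further step's barrier with zero-point energy to be its electronic barrier less 3.6 kcal/mol, with a margin of 0.5 kcal/mol, as in at least four of five counted steps of the class. On this step the rule predicts 16.7 kcal/mol, the calculation finds 16.9 kcal/mol, 0.2 kcal/mol away, inside the margin. This step's electronic barrier is better taken from ωB97M-V/def2-TZVP, which on the same geometries gives 30.1 kcal/mol.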